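How high is the barrier to turning the amide group in this molecule? The question starts from the drawing: `n12c(cc(n1)C(NO)=O)[CH2:7][N:4]([C:1](=[O:5])[c:2]1ccc[n:3]1C)[CH2:6]C2`. OrbMol v2 (a neural network potential) produced both energies and geometries.

The carbonyl carbon C1 bears O5 and has two further neighbours. One is C2 of a pyrrole ring, whose N3 carries a methyl group. The other is N4, a member of a saturated ring. No bond forms or breaks: this is a rotation around the bond from carbon to nitrogen in a tertiary amide. The moving part is C1-N4, and N4 holds the methylene carbons C6 and C7 on either side of it. Walking round the saturated ring from C6, we meet another methylene carbon, then a pyrazole nitrogen, a pyrazole carbon and C7. The pyrazole is fused to the saturated ring along that nitrogen-carbon edge, and it carries a hydroxamic acid group on its outer rim.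

The drawing leaves several questions open. Which methylene carbon lies on the side of O5? What happens to the axis and to the shape at N4 during the turn? Does the pyrrole ring stay still while the amide turns?

Take the side of the carbonyl oxygen first. The side of O5 is held by C6 at the start and by C7 at the end. The torsion O5-C1-N4-C6 is about 0° at the start, 62° at the saddle and about 150° at the end. The dihedral angle O5-C1-N4-C7 runs from about -155° at the start to -59° at the saddle and to about 5° at the end. At the saddle point C6 and C7 straddle the carbonyl plane and lean toward O5.

Now the axis and its nitrogen. At the start C1-N4 is 1.38 Å, at the saddle point 1.45 Å, at the end 1.38 Å. The angle sum at N4 moves from 356° through about 330° at the transition state to 351°. OrbMol v2 was built to copy ωB97M-V with def2-TZVPD. At the start C1-O5 is 1.22 Å, at the transition state 1.21 Å, at the end 1.22 Å.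

Then the pyrrole side of C1. The group joined through C2-C1 turns as well. At the transition state the tilt about C2-C1, counted from flat, comes to about 5°; it is about 50° at the start and about 45° at the end. C1-C2 moves from 1.48 Å through 1.45 Å at the saddle point to 1.48 Å.

The energies answer the opening question. Gas-phase electronic energy is meant, counted from the first minimum. The turn from the start to the end passes over a barrier of 9.8 kcal/mol. The path started from one starting conformer. End minus start is 0.9 kcal/mol, too little to call one the lower. Just one of the two ways over the top was computed.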